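Notes to self on the fragmentation of `COCCNC=O`. The forecaster saw the drawn structures, the list of bonds that change, and the method. It saw no geometry, no energy, no bond order. Here is the labelled reaction: `COC[CH2:3][NH:4][CH:5]=O>>[H]/[N:4]=[CH:3]\COC.O=[CH2:5]`.

What the drawing says. H3 sits on C3, the carbon next to N4, and N4 carries the formyl carbon C5. In the products the former H3 sits on C5, which gives `[CH2:5]=O`, and what remains is the imine `[H]/[N:4]=[CH:3]\COC`. C5-H3 forms. C3-H3 breaks. N4-C5 breaks. C3-N4 rises to a double bond. The reacting atoms H3, C3, N4 and C5 form a ring of four atoms at the transition state.

Now the forecast, in brief. The forecaster reasoned that a hydrogen shift through so small a ring would pay a heavy geometric price. It reasoned that H3 would have to bridge two carbons kept apart by the nitrogen between them. It thought that the double bond of the imine would have to build up while the conjugation of the amide is given up. In the forecaster's view the methoxymethyl group would help the imine carbon only marginally, and the ether oxygen would sit too remote to take part. The forecaster judged that the products would be poorer in stability than the amide. From these costs it expected a barrier to match, and it committed to a value for it. For the geometry, the forecaster pictured H3 roughly between C3 and C5, so it expected C3-H3 to be stretched beyond its normal length. It argued that N4-C5 would have to lengthen substantially so that the carbonyl carbon could accept the hydrogen. The forecaster thought that both the cleavage and the hydrogen transfer would be about equally incomplete, so it guessed a central transition state.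

The data set of Grambow, Pattanaik and Green reports no path followed down from this saddle point; it checked that the motion of the imaginary mode fits the bonds that change. The saddle point and the energies at B97-D3/def2-mSVP are the set's: enthalpies in the gas phase, each side as the set optimised it, the molecules of a side together as one complex. Ours, at B3LYP-D3(BJ)/def2-SVP on the set's geometries, are the bond orders (Wiberg, IAO basis), the IAO charges and any energy named at that level.

Geometry comes next, bond by bond. For the bond from H3 to its old carbon, the optimised structures show a C3-H3 distance of 1.10 Å in the reactant and a C3-H3 distance of 1.60 Å at the transition state. On that length: the forecast of 1.40 Å for C3-H3 is 0.20 Å shorter than the calculated value. The new partner of H3 is C5, and here the saddle point has a C5-H3 distance of 1.32 Å, set against a C5-H3 distance of 1.11 Å in the products' complex. The two distances to H3 side by side: C3-H3 at the transition state, 1.60 Å, is longer than C5-H3, 1.32 Å. The amide bond is the other one to ask about. It shows an N4-C5 distance of 1.37 Å in the reactant and an N4-C5 distance of 1.71 Å at the transition state. The forecast of 1.95 Å for N4-C5 is 0.24 Å longer than the calculated value.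

Worth keeping for the mode itself: the saddle point carries a single imaginary frequency of 1142i cm-1.

Then the energies. The step as a whole has a 34.2 kcal/mol reaction energy. For the way back the calculation finds a 42.7 kcal/mol reverse barrier above the products' complex. In the forward direction there is a barrier above the reactant that comes to 76.9 kcal/mol. Against this number, the blind forecast of 66.0 kcal/mol for the barrier lies 10.9 kcal/mol under the calculated value.

Finally, how far has each bond come at the saddle point? In bond orders: C5-H3 stands at 58% of its change in bond order at the transition state, C3-H3 stands at 69% of its change in bond order, and N4-C5 stands at 52% of its change in bond order. C3-N4 has a bond order of 1.29 for C3-N4. As an overall figure, the three forming and breaking bonds have made 59% of their change in bond order on average, and the calculation attaches a synchronicity of 0.92 at the transition state. As to where the saddle point lies between the two sides, the blind forecast that the transition state would be central holds: the transition state is central.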